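At the reactant end of the path stand two separate molecules, `C/N=[N+](\C)[N-]C(=O)C(F)(F)F` and `C/C=C\C`. Drawn with labels on the reacting atoms, the reaction is `C/[N:4]=[N+:8](\C)[N-:1]C(=O)C(F)(F)F.C/[CH:3]=[CH:9]\C>>C[N:4]1[N:8](C)[N:1](C(=O)C(F)(F)F)[C@@H:9](C)[C@H:3]1C`.

The step drawn here, read from left to right, is a 1,3-dipolar cycloaddition of an azimine to an alkene.

The azimine is an open chain of three nitrogen atoms, N4, N8 and N1. N4 carries a methyl group and is joined to N8 by a double bond. N8 carries a methyl group of its own and the formal positive charge. N1 carries the formal negative charge and is bonded to the carbonyl carbon of an acyl group that ends in a trifluoromethyl group. In the alkene, C3 and C9 are joined by a double bond, and each of them bears one methyl group, the two drawn on the same side of that bond.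

The product, `C[C@@H:3]1[C@H:9](C)[N:1](C(=O)C(F)(F)F)[N:8](C)[N:4]1C`, is a five-membered ring that holds all three nitrogen atoms and both alkene carbons. The two ends of the nitrogen chain are tied to the alkene carbons: N4-C3 forms at one end, and N1-C9 forms at the other. In the drawing, N4-N8 drops to a single bond, and C3-C9 drops to a single bond. The methyl groups stay on N4, N8, C3 and C9, the acyl group stays on N1, and the product carries no formal charges.

Unless something else is named, an energy here is an electronic energy at B3LYP-D3(BJ)/def2-SVP in the gas phase, and a barrier is counted from the complex of the two partners. By bond order is meant the Wiberg bond order in the IAO basis, by charge the IAO charge. The atoms to watch are N4 and C3 on one side, N1 and C9 on the other. At 3% of the stretch of the path in which the bonds change the electronic energy at B3LYP-D3(BJ)/def2-SVP in the gas phase is 5.4 kcal/mol above the complex of the two partners, with N4-C3 at 2.66 Å (bond order 0.06), N1-C9 at 2.67 Å (0.05).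

The transition state on this path has the exo shape, with the methyl group on the alkene as the reference. Where does it lie? The transition state lies at 52% of the stretch of the path in which the bonds change, and judged by how far the bond changes have come, the transition state is early. How high does the path climb? The calculation finds a barrier of 13.5 kcal/mol in electronic energy above the complex of the two partners at B3LYP-D3(BJ)/def2-SVP in the gas phase, set beside a barrier of 18.9 kcal/mol in electronic energy above the complex of the two partners at ωB97M-V/def2-TZVP//B3LYP-D3(BJ)/def2-SVP in the gas phase. The path runs in one stage.

Which lengths do N4-C3 and N1-C9 reach toward the close of the stretch? At 97% of the stretch of the path in which the bonds change the electronic energy at B3LYP-D3(BJ)/def2-SVP in the gas phase is 15.6 kcal/mol below the complex of the two partners, with N4-C3 at 1.49 Å (bond order 0.96), N1-C9 at 1.68 Å (0.84). At 97% of that stretch the path is not yet at its end: the energy there lies 13.2 kcal/mol above the minimum at the product end of the path. The step as a whole has a reaction energy of -28.8 kcal/mol in electronic energy between the minima at the two ends of the path at B3LYP-D3(BJ)/def2-SVP in the gas phase.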